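Question: by which bonds and with which barriers do the four rival paths from `C=CC(=C)Br` and `CCCC=O` differ?

Answer: start with the groups on the reacting atoms. In `Br[C:5]([CH:9]=[CH2:7])=[CH2:2]` the bromine stands on C5, an inner carbon of the diene. C5 also carries the terminal methylene C2, and its other neighbour C9 carries the terminal methylene C7. In `CCC[CH:4]=[O:8]` the carbonyl carbon C4 bears the propyl group and one hydrogen, and it is double-bonded to O8.

The two ends of the diene differ, then, and so do the two ends of the carbonyl group, which gives two ways of pairing them. The meta paths form C2-C4 and C7-O8, as drawn in `Br[C:5]([CH:9]=[CH2:7])=[CH2:2].CCC[CH:4]=[O:8]>>CCC[C@@H:4]1[CH2:2][C:5](Br)=[CH:9][CH2:7][O:8]1`. The para paths form C7-C4 and C2-O8. Two bonds form on every path, and each product is a ring of six atoms with one oxygen. In the meta products C2 stands between C4 and C5, and C7 between C9 and O8. In the para products C7 stands between C4 and C9, and C2 between C5 and O8. On all four paths C4-O8, C2-C5 and C7-C9 drop to single bonds, and C5-C9 rises to a double bond. Each pairing comes in an exo and an endo form, which gives the exo meta, endo meta, exo para and endo para paths. The exo meta path is drawn to `CCC[C@@H]1CC(Br)=CCO1`, the endo meta path to `CCC[C@H]1CC(Br)=CCO1`, and both para paths to `CCC[C@@H]1CC=C(Br)CO1`. The meta products as drawn are mirror images, but the hand is arbitrary, since each path gives both enantiomers of its product.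

The forecaster reasoned that lone-pair donation from the bromine would make C2 the more nucleophilic terminus. It reasoned that C2 should pair with the electron-poor carbon C4 and that the meta paths should be faster than the para paths. The forecaster thought that a plain propyl chain would gain no overlap with the diene and that exo should lie below endo for each pairing. The forecaster judged that the pairing would be the larger effect. The forecaster expected that the barriers would rise from the exo meta path through the endo meta path and the exo para path to the endo para path.

The setting, unless another is named: electronic energy, ωB97M-V/def2-TZVP//B3LYP-D3(BJ)/def2-SVP, the gas phase, with a barrier measured from the separated molecules. On the four barriers: the blind forecast that the barriers would rise in the order the exo meta path, the endo meta path, the exo para path and the endo para path does not hold: in rising order of the barrier in electronic energy above the separated molecules at ωB97M-V/def2-TZVP//B3LYP-D3(BJ)/def2-SVP in the gas phase: the endo meta path, 25.6 kcal/mol; the exo meta path, 26.8 kcal/mol, and the endo para path, 27.5 kcal/mol, about the same; the exo para path, 28.9 kcal/mol.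

Now to the transition states, where the reacting atoms form a ring of six atoms on each path. By bond order is meant the Wiberg bond order in the IAO basis, at B3LYP-D3(BJ)/def2-SVP. On the exo meta path the optimised structure has 2.07 Å for C2-C4 and 2.03 Å for C7-O8 at the transition state of the exo meta path. There C2-C4 has made 46% of its change in bond order, and C7-O8 has made 35% of its change in bond order. The endo meta path has 2.05 Å for C2-C4 and 2.03 Å for C7-O8 at the transition state of the endo meta path. For this structure, C2-C4 has made 47% of its change in bond order, and C7-O8 has made 36% of its change in bond order. Turning to the para pairing, the exo para path has 2.09 Å for C7-C4 and 2.00 Å for C2-O8 at the transition state of the exo para path. Here C7-C4 has made 44% of its change in bond order, and C2-O8 has made 38% of its change in bond order. The endo para path has 2.06 Å for C7-C4 and 2.00 Å for C2-O8 at the transition state of the endo para path. In this case C7-C4 has made 46% of its change in bond order, and C2-O8 has made 39% of its change in bond order. As for the position along the path, the transition state is central in all four paths.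

The verdict can now be stated for the meta pair: the endo meta path is favoured over the exo meta path, of the paths computed. In numbers, the barrier in electronic energy above the separated molecules at ωB97M-V/def2-TZVP//B3LYP-D3(BJ)/def2-SVP in the gas phase of the exo meta path lies 1.2 kcal/mol above that of the endo meta path. Within the endo paths, the barrier in electronic energy above the separated molecules at ωB97M-V/def2-TZVP//B3LYP-D3(BJ)/def2-SVP in the gas phase of the endo para path lies 1.9 kcal/mol above that of the endo meta path. The four barriers span a range of 3.3 kcal/mol between the lowest and the highest value of the barrier in electronic energy above the separated molecules at ωB97M-V/def2-TZVP//B3LYP-D3(BJ)/def2-SVP in the gas phase in the series.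

On the product side, in rising order of the reaction energy in electronic energy between the separate, relaxed molecules of the two sides at ωB97M-V/def2-TZVP//B3LYP-D3(BJ)/def2-SVP in the gas phase: the endo meta path, -28.5 kcal/mol, and the exo meta path, -28.5 kcal/mol, and the endo para path, -28.2 kcal/mol, and the exo para path, -28.2 kcal/mol, about the same.

A second set of barriers completes the comparison. The exo meta path comes to a 21.9 kcal/mol barrier in electronic energy above the separated molecules at B3LYP-D3(BJ)/def2-SVP in the gas phase on the exo meta path. The endo meta path comes to a 20.4 kcal/mol barrier in electronic energy above the separated molecules at B3LYP-D3(BJ)/def2-SVP in the gas phase on the endo meta path. The exo para path comes to a 24.0 kcal/mol barrier in electronic energy above the separated molecules at B3LYP-D3(BJ)/def2-SVP in the gas phase on the exo para path. The endo para path comes to a 22.4 kcal/mol barrier in electronic energy above the separated molecules at B3LYP-D3(BJ)/def2-SVP in the gas phase on the endo para path.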